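The bonds to be made in `Cl[c:6]1o[cH:5][cH:4][cH:1]1.COC(=O)OC[CH:3]=[O:8]>>COC(=O)OC[C@@H:3]1[C@@:6]2(Cl)O[C@H:5]([CH:4]=[CH:1]2)[O:8]1` are C6-C3 and C5-O8. As drawn, from left to right, this step is a hetero-Diels-Alder reaction of a diene with a heterodienophile. In `Cl[c:6]1[cH:1][cH:4][cH:5]o1`, C6 carries the chlorine and C5 is the other carbon bonded to the ring oxygen. C3 and O8 are the two atoms of the aldehyde group of `COC(=O)OC[CH:3]=[O:8]`. In the product, C3-O8 drops to a single bond, C6-C1 and C4-C5 drop to single bonds, and C1-C4 rises to a double bond. At the saddle point the reacting atoms form a ring of six atoms, and the transition state is endo. This saddle point and the minima on both sides were optimised at B3LYP-D3(BJ)/def2-SVP; each further level is a single point on those geometries. How high is the barrier at the geometry's own level, and what do the other levels give for the same structures?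

The setting, unless another is named: electronic energy, B3LYP-D3(BJ)/def2-SVP, the gas phase, with a barrier measured from the separated molecules. The geometry's own level yields a barrier that comes to 17.5 kcal/mol above the separated molecules, in electronic energy at B3LYP-D3(BJ)/def2-SVP in the gas phase. The first single point yields a barrier that comes to 25.7 kcal/mol above the separated molecules, in electronic energy at B3LYP/6-31G(d)//B3LYP-D3(BJ)/def2-SVP in the gas phase. Keeping that basis set with another functional, the calculation arrives at a barrier that comes to 17.5 kcal/mol above the separated molecules, in electronic energy at M06-2X/6-31G(d)//B3LYP-D3(BJ)/def2-SVP in the gas phase. The same functional with another basis set brings a barrier that comes to 19.4 kcal/mol above the separated molecules, in electronic energy at M06-2X/6-311+G(d,p)//B3LYP-D3(BJ)/def2-SVP in the gas phase. A further functional gives a barrier that comes to 18.4 kcal/mol above the separated molecules, in electronic energy at PBE0-D3(BJ)/def2-TZVP//B3LYP-D3(BJ)/def2-SVP in the gas phase. The last single point stands at a barrier that comes to 20.0 kcal/mol above the separated molecules, in electronic energy at ωB97X-D/def2-SVP//B3LYP-D3(BJ)/def2-SVP in the gas phase.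

What of the two ends of the step? The geometry's own level has a reaction energy that comes to -0.5 kcal/mol between the separate, relaxed molecules of the two sides, in electronic energy at B3LYP-D3(BJ)/def2-SVP in the gas phase. The single points, in the same order, begin with a reaction energy that comes to 6.7 kcal/mol between the separate, relaxed molecules of the two sides, in electronic energy at B3LYP/6-31G(d)//B3LYP-D3(BJ)/def2-SVP in the gas phase. Next stands a reaction energy that comes to -7.3 kcal/mol between the separate, relaxed molecules of the two sides, in electronic energy at M06-2X/6-31G(d)//B3LYP-D3(BJ)/def2-SVP in the gas phase. The following level has a reaction energy that comes to -4.2 kcal/mol between the separate, relaxed molecules of the two sides, in electronic energy at M06-2X/6-311+G(d,p)//B3LYP-D3(BJ)/def2-SVP in the gas phase. Then comes a reaction energy that comes to -3.4 kcal/mol between the separate, relaxed molecules of the two sides, in electronic energy at PBE0-D3(BJ)/def2-TZVP//B3LYP-D3(BJ)/def2-SVP in the gas phase. The series closes with a reaction energy that comes to -3.5 kcal/mol between the separate, relaxed molecules of the two sides, in electronic energy at ωB97X-D/def2-SVP//B3LYP-D3(BJ)/def2-SVP in the gas phase.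

How large is the shift of each barrier against the geometry's own level? Taking the levels in the same order, from B3LYP-D3(BJ)/def2-SVP to B3LYP/6-31G(d)//B3LYP-D3(BJ)/def2-SVP the barrier, counted from the separated molecules, rises by 8.2 kcal/mol; both barriers are in electronic energy in the gas phase. For the second level, from B3LYP-D3(BJ)/def2-SVP to M06-2X/6-31G(d)//B3LYP-D3(BJ)/def2-SVP the barrier, counted from the separated molecules, moves by 0.0 kcal/mol: the two values count as about the same; both barriers are in electronic energy in the gas phase. For the third, from B3LYP-D3(BJ)/def2-SVP to M06-2X/6-311+G(d,p)//B3LYP-D3(BJ)/def2-SVP the barrier, counted from the separated molecules, rises by 1.9 kcal/mol; both barriers are in electronic energy in the gas phase. For the fourth, from B3LYP-D3(BJ)/def2-SVP to PBE0-D3(BJ)/def2-TZVP//B3LYP-D3(BJ)/def2-SVP the barrier, counted from the separated molecules, moves by 0.9 kcal/mol: the two values count as about the same; both barriers are in electronic energy in the gas phase. For the fifth, from B3LYP-D3(BJ)/def2-SVP to ωB97X-D/def2-SVP//B3LYP-D3(BJ)/def2-SVP the barrier, counted from the separated molecules, rises by 2.5 kcal/mol; both barriers are in electronic energy in the gas phase.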